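`C[C:6]1=[CH:3][CH2:9][S:10](=O)(=O)[CH2:4][CH:7]=[C:1]1c1ncco1`

Start with C9-S10 and C4-S10, and ask which bonds have to be made and broken around them in this reaction: `C[C:6]1=[CH:3][CH2:9][S:10](=O)(=O)[CH2:4][CH:7]=[C:1]1c1ncco1>>C/[C:6]([CH:3]=[CH2:9])=[C:1](\c1ncco1)[CH:7]=[CH2:4].O=[S:10]=O`. As drawn, from left to right, this step is a cheletropic loss of sulfur dioxide from a 2,7-dihydrothiepine 1,1-dioxide to a hexa-1,3,5-triene whose middle double bond is cis along the chain. In the triene that forms, the chain runs cis through the middle double bond, so the two other groups on that bond, one of them a methyl group, stand cis to each other; whether the bond is labelled E or Z depends only on the priority ranks of its groups.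

What is the reactant, then? It is a seven-membered ring of six carbons and one sulfur: going round from S10 you meet C9, C3, C6, C1, C7 and C4. S10 carries two doubly bonded oxygen atoms and stands between the two methylene carbons C9 and C4. C3 is a ring carbon with one hydrogen, joined to C9 and double-bonded to C6. C7 is a ring carbon with one hydrogen, joined to C4 and double-bonded to C1. What sits on the remaining two ring carbons? C6 bears a methyl group, and C1 bears an oxazole ring, attached through the oxazole carbon that lies between its nitrogen and its oxygen. A single bond joins C6 and C1.

Which bonds go? C9-S10 breaks and C4-S10 breaks, and S10 leaves with its two oxygen atoms as sulfur dioxide. What is new in the carbon chain? C9-C3 rises to a double bond, C7-C4 rises to a double bond and C6-C1 rises to a double bond, while C3-C6 drops to a single bond and C1-C7 drops to a single bond. C9 and C4 are now terminal methylene carbons, and C6 and C1 each bear a vinyl group.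

Barriers from the reactant at its lowest located minimum, in electronic energy, in the gas phase, on geometries optimised at B3LYP-D3(BJ)/def2-SVP. This step's barrier reads 22.7 kcal/mol at B3LYP-D3(BJ)/def2-SVP and 40.0 kcal/mol at ωB97M-V/def2-TZVP, a move by +17.3 kcal/mol. Computed alike, 137 steps of its class show a median move of +16.9 kcal/mol; eight of ten are found in the span from +16.2 kcal/mol to +17.3 kcal/mol: this step lies at the upper edge of that span. For a next step computed alike, put the ωB97M-V/def2-TZVP barrier at the B3LYP-D3(BJ)/def2-SVP barrier plus the class's median, allowance 0.7 kcal/mol: the sum lay that near in eight of ten or more of the steps counted. With nothing added this step's barriers at B3LYP-D3(BJ)/def2-SVP and at ωB97M-V/def2-TZVP lie 17.3 kcal/mol apart; counting the median in, the sum is 39.6 kcal/mol, the distance 0.4 kcal/mol: within the allowance. This step is one of the 137 steps counted.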